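Draw the two partners side by side and look at what sits on the reacting atoms: `CC[C:8]#[N+:4][N-:3]C` and `C[C:7]#[C:9]CO`. In the first molecule, C8 carries an ethyl group and N3 carries a methyl group, with N4 between them. The drawing puts a positive charge on N4 and a negative charge on N3. In the second molecule, C7 carries a methyl group and C9 carries a hydroxymethyl group, so the two ends of the triple bond are not alike.

Each end of one partner can meet either end of the other, and that gives the fork. Path 1 is drawn as `CC[C:8]#[N+:4][N-:3]C.C[C:7]#[C:9]CO>>CC[c:8]1[n:4][n:3](C)[c:9](CO)[c:7]1C`. Here C8-C7 and N3-C9 form, and the hydroxymethyl group ends up on the ring carbon next to the methyl-bearing N3. Path 2 is drawn as `CC[C:8]#[N+:4][N-:3]C.C[C:7]#[C:9]CO>>CC[c:8]1[n:4][n:3](C)[c:7](C)[c:9]1CO`. Here C8-C9 and N3-C7 form, and the hydroxymethyl group ends up on the ring carbon next to the ethyl-bearing C8. Each path makes two new bonds and closes a five-membered ring from C8, N4, N3 and the two carbons of the old triple bond.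

What would a chemist expect from the drawings alone? The forecaster reasoned that C8 would act as the nucleophilic end of the first molecule. It reasoned that the hydroxymethyl group would withdraw electrons more than a methyl group and would leave C7 as the electrophilic carbon of the triple bond. That pairing should join C8 to C7, as on path 1. The forecaster thought that path 2 would push the ethyl and hydroxymethyl groups together at the new carbon-carbon bond. The forecaster pictured the hydroxyl group on path 1 reaching toward the nitrogen end for a weak attractive contact. The forecaster expected that path 1 would have the lower barrier and that the margin would be a clear one.

Unless something else is named, barriers are counted from the separated molecules and given in electronic energy, in the gas phase, at ωB97M-V/def2-TZVP//B3LYP-D3(BJ)/def2-SVP. On the ordering of the two paths: the blind forecast that path 1 would have the lower barrier holds: the barrier in electronic energy above the separated molecules at ωB97M-V/def2-TZVP//B3LYP-D3(BJ)/def2-SVP in the gas phase on path 2, 7.6 kcal/mol, is higher than that on path 1, 5.0 kcal/mol. The blind forecast of 2.0 kcal/mol for the gap by which path 1 would lie below the other, both barriers taken in electronic energy above the separated molecules at ωB97M-V/def2-TZVP//B3LYP-D3(BJ)/def2-SVP in the gas phase, came out 0.6 kcal/mol too small, which counts as a hit. In the calculation, the barrier in electronic energy above the separated molecules at ωB97M-V/def2-TZVP//B3LYP-D3(BJ)/def2-SVP in the gas phase of path 1 lies 2.6 kcal/mol below that of path 2, and path 1 is favoured over path 2, of the paths computed.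

What do the two transition states look like? The bond orders are of Wiberg's kind, in the IAO basis and the charges are IAO charges, at B3LYP-D3(BJ)/def2-SVP. The optimised structure on the first route has C8-C7 at 2.28 Å and N3-C9 at 2.50 Å at the transition state of path 1, and at the transition state of path 1, C8-C7 and N3-C9 are about equally far along. The rival structure has C8-C9 at 2.35 Å and N3-C7 at 2.43 Å at the transition state of path 2, and C8-C9 and N3-C7 are about equally far along at the transition state of path 2. The transition state is early in both paths.

Now the charges on the atoms taking up the new bonds, starting with the first molecule. The charge on C8 at the transition state of path 1, 0.05 e, is more positive than that at the transition state of path 2, 0.01 e, and the charge on N3 at the transition state of path 2, -0.23 e, and that at the transition state of path 1, -0.24 e, are about the same. Over on the two carbons of the old triple bond, path 1 has C7 with a charge of -0.08 e at the transition state of path 1 and C9 with a charge of -0.07 e. Path 2 has C9 with a charge of -0.12 e at the transition state of path 2 and C7 with a charge of -0.03 e.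

The two products carry the same four groups on the same ring, in a different arrangement. The reaction energy in electronic energy between the separate, relaxed molecules of the two sides at ωB97M-V/def2-TZVP//B3LYP-D3(BJ)/def2-SVP in the gas phase on path 2, -112.6 kcal/mol, and that on path 1, -112.0 kcal/mol, are about the same.

Last, a second pair of barriers. The barrier in electronic energy above the separated molecules at B3LYP-D3(BJ)/def2-SVP in the gas phase on path 1, -0.5 kcal/mol, is lower than that on path 2, 4.3 kcal/mol.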